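`C[N:4]=[N+:7]=[N-:6].COCC[C:2]#[CH:1]`

The ring in which the bonds change has five atoms, N4, N7, N6, C2 and C1, and the step that closes it is drawn as `C[N:4]=[N+:7]=[N-:6].COCC[C:2]#[CH:1]>>COCC[c:2]1[n:6][n:7][n:4](C)[cH:1]1`. The step drawn here, read from left to right, is a 1,3-dipolar cycloaddition of an azide to an alkyne. The azide `C[N:4]=[N+:7]=[N-:6]` carries a methyl group on N4, and N6 is its terminal nitrogen. In the alkyne `[CH:1]#[C:2]CCOC`, C1 bears the hydrogen and C2 bears the methoxyethyl chain. Two bonds form: N4-C1 and N6-C2. How high is the barrier of this step? Which kind of energy does a quoted barrier belong to, and which level of theory? How far does the number move when one of these choices changes?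

The setting, unless another is named: electronic energy, ωB97M-V/def2-TZVP//B3LYP-D3(BJ)/def2-SVP, the gas phase, with a barrier measured from the separated molecules. For this setting the calculation gives a barrier of 20.2 kcal/mol at ωB97M-V/def2-TZVP//B3LYP-D3(BJ)/def2-SVP in the gas phase, in electronic energy, above the separated molecules. Now the kind of energy changes, one term at a time. With zero-point energy brought in, the step has a barrier of 20.9 kcal/mol at ωB97M-V/def2-TZVP//B3LYP-D3(BJ)/def2-SVP in the gas phase, in electronic energy with zero-point energy, above the separated molecules. Taken as a shift, the barrier, counted from the separated molecules, moves by 0.7 kcal/mol when electronic energy with zero-point energy takes the place of electronic energy at B3LYP-D3(BJ)/def2-SVP in the gas phase: the two values count as about the same. Enthalpy is the next kind of energy, and here the step shows a barrier of 20.5 kcal/mol at ωB97M-V/def2-TZVP//B3LYP-D3(BJ)/def2-SVP in the gas phase, in enthalpy, above the separated molecules. Taken in the same way, the barrier, counted from the separated molecules, moves by 0.3 kcal/mol when enthalpy takes the place of electronic energy at B3LYP-D3(BJ)/def2-SVP in the gas phase: the two values count as about the same.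

The free energy of activation is the difference in Gibbs free energy between the saddle point and the separated reactants, at a stated temperature and standard state. The harmonic treatment comes first, and the calculation arrives at a barrier of 32.5 kcal/mol at ωB97M-V/def2-TZVP//B3LYP-D3(BJ)/def2-SVP in the gas phase, in free energy (harmonic, 1 atm), above the separated molecules. As a shift, the barrier, counted from the separated molecules, rises by 12.3 kcal/mol when free energy (harmonic, 1 atm) takes the place of electronic energy at B3LYP-D3(BJ)/def2-SVP in the gas phase. The treatment of low modes is the next choice, and the step then stands at a barrier of 33.3 kcal/mol at ωB97M-V/def2-TZVP//B3LYP-D3(BJ)/def2-SVP in the gas phase, in free energy (low modes after Grimme, 1 atm), above the separated molecules. The standard state remains, and the harmonic treatment now yields a barrier of 30.6 kcal/mol at ωB97M-V/def2-TZVP//B3LYP-D3(BJ)/def2-SVP in the gas phase, in free energy (harmonic, 1 M), above the separated molecules. With both choices made, the step comes to a barrier of 31.4 kcal/mol at ωB97M-V/def2-TZVP//B3LYP-D3(BJ)/def2-SVP in the gas phase, in free energy (low modes after Grimme, 1 M), above the separated molecules. Seen as a shift, the barrier, counted from the separated molecules, rises by 11.2 kcal/mol when free energy (low modes after Grimme, 1 M) takes the place of electronic energy at B3LYP-D3(BJ)/def2-SVP in the gas phase.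

What happens when the kind of energy returns to the electronic one and the level of theory is the choice in question? Level after level on the same structures (the saddle point and the minima on both sides, from B3LYP-D3(BJ)/def2-SVP), the barrier in electronic energy above the separated molecules in the gas phase reads 14.7 kcal/mol at B3LYP-D3(BJ)/def2-SVP, 18.3 kcal/mol at B3LYP-D3(BJ)/def2-TZVP, 14.4 kcal/mol at PBE0-D3(BJ)/def2-SVP, 18.5 kcal/mol at ωB97X-D/def2-SVP and 20.2 kcal/mol at ωB97M-V/def2-TZVP. One comparison keeps the functional and changes the basis: set against B3LYP-D3(BJ)/def2-SVP, B3LYP-D3(BJ)/def2-TZVP//B3LYP-D3(BJ)/def2-SVP raises the barrier, counted from the separated molecules, by 3.6 kcal/mol; both barriers are in electronic energy in the gas phase. Another keeps the basis and changes the functional: set against B3LYP-D3(BJ)/def2-SVP, PBE0-D3(BJ)/def2-SVP//B3LYP-D3(BJ)/def2-SVP moves the barrier, counted from the separated molecules, by 0.3 kcal/mol: the two values count as about the same; both barriers are in electronic energy in the gas phase. The third comparison also keeps the basis: set against B3LYP-D3(BJ)/def2-SVP, ωB97X-D/def2-SVP//B3LYP-D3(BJ)/def2-SVP raises the barrier, counted from the separated molecules, by 3.8 kcal/mol; both barriers are in electronic energy in the gas phase.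

The path ends at `COCCc1cn(C)nn1`, in which the five atoms form a closed ring. The step has a -70.0 kcal/mol reaction energy at B3LYP-D3(BJ)/def2-SVP in the gas phase, in electronic energy, between the minima at the two ends of the path. The calculation also gives a -71.7 kcal/mol reaction energy at ωB97M-V/def2-TZVP//B3LYP-D3(BJ)/def2-SVP in the gas phase, in electronic energy, between the minima at the two ends of the path.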